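Let us begin where the forecaster began, with `c1(ccc(cc1)/C=N/NC(C1CC=CN(C=1)[C@@H]([C:1]([O-:2])=O)C(OCC)=O)=O)OC.C([CH2:5][Br:7])=C>>[CH2:5]([O:2][C:1]([C@H](N1C=CCC(C(=O)N/N=C/c2ccc(cc2)OC)=C1)C(=O)OCC)=O)C=C.[Br-:7]`. What happens here is an SN2 attack on an alkyl halide by a carboxylate. The forecaster pictured O2 attacking C5 from the back side and expelling bromide. We can read the essentials off the board ourselves: O2 sits on C1 of the carboxylate, C5 carries Br7 next to the vinyl group, and as drawn O2-C5 forms and C5-Br7 breaks.

Now let us walk through what the forecaster weighed. The forecaster reasoned that the step should be downhill, with charge moving from a hard, localized oxygen onto a large, polarizable bromide. The forecaster judged the carboxylate to be not especially reactive. It reasoned that delocalization over two oxygens would temper it, and that the neighbouring ester and the ring nitrogen substituent should reduce its basicity somewhat. The forecaster pictured the hydrazide arm binding the carboxylate through its nitrogen-hydrogen group, a contact that would be partly given up at the transition state. It also reasoned that the vinyl group should help, through overlap of its pi system with the orbital developing at C5. The forecaster assumed that with the partners assembled the entropy penalty would be small. Weighing these, the forecaster guessed a single figure for the barrier. The forecaster reasoned that a downhill step should have a transition state somewhat early to central. It expected C5-Br7 to be stretched and O2-C5 to remain well longer than in the product.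

So we turn to the calculation. A neural network potential named OrbMol v2 provided both energies and geometries. Numbers mean gas-phase free energy (1 atm, 298 K, low modes treated after Grimme), counted from the complex of the two partners, except where stated.

How high is the climb? The calculation arrives at a 16.4 kcal/mol barrier. The blind forecast of 13.0 kcal/mol for the barrier ended up 3.4 kcal/mol too low. One starting conformer stands behind the barrier.

Next we look at the bonds themselves. GFN2-xTB yielded both the charges and the Wiberg bond orders. We find a bond order of 0.27 for O2-C5 in the transition state, a bond order of 0.49 for C5-Br7 and a bond order of 1.41 for C1-O2.

Then the lengths, taking the new bond to begin with. The calculation finds O2-C5 of length 1.45 Å in the path's last minimum, and next to it O2-C5 measuring 2.05 Å in the transition structure. The guess of 2.03 Å for O2-C5 was 0.02 Å too short.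

For the bond that breaks, the optimised structures show C5-Br7 measuring 1.98 Å in the path's first minimum, and beside it C5-Br7 measuring 2.50 Å at the transition state. The guess of 2.33 Å for C5-Br7 proved 0.17 Å too short. The potential approximates ωB97M-V with def2-TZVPD.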